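`CC(=O)N(C)[C:6](=[CH2:3])[CH-:5][N+:9](C)=[CH2:7]`

A: The bond to be made is C7-C3 in `CC(=O)N(C)[C:6](=[CH2:3])[CH-:5][N+:9](C)=[CH2:7]>>CC(=O)N(C)[C:6]1=[CH:5][N:9](C)[CH2:7][CH2:3]1`; no bond has to break outright.

B: And the bonds that stay but change their drawn order?

A: C5-C6 rises to a double bond, N9-C7 drops to a single bond, and C6-C3 drops to a single bond.

B: Which atoms carry what on the left?

A: C7 and C3 are methylene ends, each held by a double bond, C7 to N9 and C3 to C6. C5 stands between C6 and N9. N9 bears a methyl group and the formal positive charge, C5 bears one hydrogen and the formal negative charge, and C6 bears an amide nitrogen that carries a methyl group and an acetyl group.

B: And on the right?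

A: The formal charges are gone. The product holds a five-membered ring. Its atoms are C6, C5, N9, C7 and C3, and the amide nitrogen stays on C6. The other ring bonds exist already in the chain on the left.

The step drawn here, read from left to right, is a 1,5-electrocyclisation of a C-vinyl azomethine ylide.

B: Then C3 and C7, the ends of that chain, are the atoms to watch. What stays open is the place of the transition state on the path and the height of the barrier. On what terms do we read the path?

A: What follows is electronic energy at B3LYP-D3(BJ)/def2-SVP in the gas phase wherever nothing else is named, with each barrier counted from the minimum at the reactant end of the path. For the bonds, bond orders are Wiberg bond orders in the IAO basis.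

B: Take C7-C3 on the climb. What length, bond order and energy stand there?

A: 25% into the stretch of the path in which the bonds change, the electronic energy at B3LYP-D3(BJ)/def2-SVP in the gas phase stands at 8.6 kcal/mol above the minimum at the reactant end of the path; C7-C3 is 2.58 Å long (bond order 0.33).

B: Where does the transition state lie?

A: The transition state comes at 37% of the stretch of the path in which the bonds change.

B: How high is it?

A: The calculation gives a 9.4 kcal/mol barrier in electronic energy above the minimum at the reactant end of the path at B3LYP-D3(BJ)/def2-SVP in the gas phase. Beside that stands an 8.8 kcal/mol barrier in electronic energy above the minimum at the reactant end of the path at ωB97M-V/def2-TZVP//B3LYP-D3(BJ)/def2-SVP in the gas phase.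

B: Early or late?

A: Judged by how far the bond change has come at the transition state, 32% (under 40% early, over 60% late), the transition state is early; the per cent of the stretch says where it lies on the way, which is another measure. The path has a single stage.

B: Now the new bond on the other side of the saddle point. How long is C7-C3 there, and what bond order has it reached?

A: 72% into the stretch of the path in which the bonds change, the electronic energy at B3LYP-D3(BJ)/def2-SVP in the gas phase stands at 3.4 kcal/mol below the minimum at the reactant end of the path; C7-C3 is 2.02 Å long (bond order 0.82). At 72% of that stretch the path is not yet at its end: the energy there lies 33.8 kcal/mol above the minimum at the product end of the path. The step as drawn has a reaction energy of -37.2 kcal/mol in electronic energy between the minima at the two ends of the path at B3LYP-D3(BJ)/def2-SVP in the gas phase.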